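The forecaster saw the structures and nothing of the calculation: `N#Cc1ccc([N:8]=[N+:3]=[N-:6])cc1.O=C1NC(=O)[CH:9]=[CH:4]1>>N#Cc1ccc([N:8]2[N:3]=[N:6][C@H:9]3C(=O)NC(=O)[C@@H:4]23)cc1`. The forecaster reasoned that the cyano group on the aryl ring would make the azide electron-poor, and it thought that the two carbonyl groups would do the same to the ring double bond. It expected a fairly balanced transition state from two such partners.

The step drawn here, read from left to right, is a 1,3-dipolar cycloaddition of an azide to an alkene. Partner A is `N#Cc1ccc([N:8]=[N+:3]=[N-:6])cc1`, which bears N3, N6 and N8, and partner B is `O=C1[CH:4]=[CH:9]C(=O)N1`, which bears C4 and C9.

What has to change, as drawn? N8 carries the aryl ring and N6 is the terminal nitrogen. C4 and C9 are the two carbons of the ring double bond, and each is joined to a carbonyl carbon. N8-C4 forms, N6-C9 forms, and a new ring of five atoms closes. N8-N3 drops to a single bond, and C4-C9 drops to a single bond.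

Which of the two new bonds should be the shorter at the saddle point? The forecaster reasoned that the terminal N6 would lead slightly. It thought that N8 would lag because of its aryl substituent and because it should give up part of the aryl conjugation. N6-C9 was therefore expected to be the shorter bond and N8-C4 the longer.

And the height of the climb? The forecaster reasoned that the imide would be a good acceptor and the azide a weak donor. It expected the entropic cost of bringing two molecules together to add to the barrier.

How far along should the saddle point stand? The forecaster pictured both new bonds as partly formed and both partners as only partly distorted. It judged the transition state central.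

Each of these points now needs a number, and a number needs a stated footing. Unless the sentence names something else, read every energy as free energy (low modes after Grimme, 1 atm) at ωB97M-V/def2-TZVP on geometries from B3LYP-D3(BJ)/def2-SVP in the gas phase and every barrier as measured from the separated molecules. Bond orders are Wiberg bond orders in the IAO basis and charges are IAO charges, at B3LYP-D3(BJ)/def2-SVP.

The starting figure for the climb is a barrier of 9.4 kcal/mol in electronic energy above the separated molecules at B3LYP-D3(BJ)/def2-SVP in the gas phase. What does the climb come to as free energy, and how much hangs on the choice of functional? The barrier in free energy (low modes after Grimme, 1 atm) above the separated molecules in the gas phase, always with the saddle point and the minima on both sides as optimised at B3LYP-D3(BJ)/def2-SVP, comes to 23.8 kcal/mol at B3LYP-D3(BJ)/def2-SVP, 30.6 kcal/mol at B3LYP/6-31G(d), 27.7 kcal/mol at M06-2X/6-31G(d), 27.5 kcal/mol at PBE0-D3(BJ)/def2-TZVP and 30.6 kcal/mol at ωB97M-V/def2-TZVP. The blind forecast of 31.0 kcal/mol for the barrier in free energy (low modes after Grimme, 1 atm) above the separated molecules at ωB97M-V/def2-TZVP//B3LYP-D3(BJ)/def2-SVP in the gas phase was 0.4 kcal/mol too high, which counts as a hit.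

A barrier alone does not tell where the cost sits, and the next thing to know is what each partner pays to reach the saddle-point geometry. The electronic distortion energy of partner A at B3LYP-D3(BJ)/def2-SVP in the gas phase, 21.0 kcal/mol, is larger than that of partner B, 7.4 kcal/mol. Set against these stands an electronic interaction energy of -18.9 kcal/mol between the two distorted partners at the transition state at B3LYP-D3(BJ)/def2-SVP in the gas phase.

Which orbital pairing lies within closer reach? The gap from the HOMO of partner A to the LUMO of partner B at B3LYP-D3(BJ)/def2-SVP, 4.0 eV, is smaller than the gap from the HOMO of partner B to the LUMO of partner A at B3LYP-D3(BJ)/def2-SVP, 5.5 eV. How much charge has crossed between the partners at the saddle point? The calculation assigns a net charge of 0.01 e on partner A at the transition state and a net charge of -0.01 e on partner B at the transition state.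

Does a surrounding medium change the count? The barrier, counted from the separated molecules, rises by 1.1 kcal/mol on the way from the gas phase into a conductor-like polarizable continuum model of acetonitrile, at B3LYP-D3(BJ)/def2-SVP, in electronic energy. For the other solvent, the barrier, counted from the separated molecules, moves by 0.2 kcal/mol on the way from the gas phase into the SMD (solvation model based on density) continuum model of toluene, at B3LYP-D3(BJ)/def2-SVP, in electronic energy: the two values count as about the same.

And where does the path lead? The path has a single stage. The step closes on a reaction energy that comes to -11.1 kcal/mol in free energy (low modes after Grimme, 1 atm) between the separate, relaxed molecules of the two sides at ωB97M-V/def2-TZVP//B3LYP-D3(BJ)/def2-SVP in the gas phase.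

What remains to be checked is the geometry of the saddle point, and the two new bonds are the place to look. The optimised structure has N8-C4 measuring 2.08 Å at the transition state. The forecast of 2.32 Å for N8-C4 was 0.24 Å too long. Its partner bond comes out as N6-C9 measuring 2.14 Å. The forecast of 2.18 Å for N6-C9 was 0.04 Å too long, which counts as a hit. Side by side, N8-C4 at the transition state, 2.08 Å, is shorter than N6-C9, 2.14 Å. The forecast that N6-C9 would be the shorter bond does not hold. As a yardstick, the new ring has N8-C4 measuring 1.46 Å at the product end of the path and N6-C9 measuring 1.48 Å.

Lengths are one measure of progress, and bond orders are a second, independent one. The saddle point has N8-C4 with a bond order of 0.35 at the transition state and N6-C9 with a bond order of 0.36. Among the bonds already present in the partners, the calculation has N8-N3 with a bond order of 1.39, N3-N6 with a bond order of 2.10 and C4-C9 with a bond order of 1.46.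

How far have the new bonds come on the way to the product? N8-C4 has covered 36% of the way to its product bond order, and N6-C9 has covered 36% of the way to its product bond order. N6-C9 and N8-C4 are about equally far along at the transition state. On average the two forming bonds stand at 36% of their change in bond order at the transition state. The blind forecast that the transition state would be central does not hold: the transition state is early.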